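`C[C@@H:1]1[O:3][CH2:8][CH2:7]1`

Four atoms carry everything in this step: C1, O3, C8 and C7, which at the saddle point form the ring of reacting atoms. The starting molecule is `C[C@H]1CCO1`, labelled `C[C@@H:1]1[O:3][CH2:8][CH2:7]1`, an oxygen-containing ring with a methyl group on C1. The products are `CC=O` and `C=C`.

Reading the bonds off the drawings: C1-C7 breaks and C8-O3 breaks. These are opposite sides of the ring, so the molecule splits into two fragments. In the fragment that keeps the methyl group, C1-O3 rises to a double bond. In the other fragment, C7-C8 rises to a double bond. The methyl group itself is a spectator; none of its bonds change.

Note to self on how the data are built. The saddle point and the minima on both sides were optimised at B3LYP-D3(BJ)/def2-SVP in the gas phase. The other levels are single points on those same structures, nothing re-optimised.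

Questions I want answered before quoting any value from this step. How high is the barrier for splitting the ring at the geometry's own level? What does each of the other levels give for it? What is the share of the dispersion term? And what is the energy balance between the two ends of the path?

Convention: energies are given in electronic energy at B3LYP-D3(BJ)/def2-SVP in the gas phase, unless something else is named, and a barrier is counted from the minimum at the reactant end of the path.

Barriers, all levels in one go: keeping the structures of the saddle point and of the minima on both sides as B3LYP-D3(BJ)/def2-SVP gave them, the barrier in electronic energy above the minimum at the reactant end of the path in the gas phase is 64.6 kcal/mol at B3LYP-D3(BJ)/def2-SVP, 65.0 kcal/mol at B3LYP/def2-SVP and 67.7 kcal/mol at M06-2X/def2-TZVP.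

Now the reaction energies, in the same order of levels. At the geometry's own level the calculation finds a 4.6 kcal/mol reaction energy in electronic energy between the minima at the two ends of the path at B3LYP-D3(BJ)/def2-SVP in the gas phase. With the dispersion term left off there is a 3.6 kcal/mol reaction energy in electronic energy between the minima at the two ends of the path at B3LYP/def2-SVP//B3LYP-D3(BJ)/def2-SVP in the gas phase. The third level has a 6.8 kcal/mol reaction energy in electronic energy between the minima at the two ends of the path at M06-2X/def2-TZVP//B3LYP-D3(BJ)/def2-SVP in the gas phase.

Then the shifts of the barrier against the geometry's own level. For the dispersion term: at B3LYP-D3(BJ)/def2-SVP, in electronic energy, the D3(BJ) dispersion term moves the barrier, counted from the minimum at the reactant end of the path, by 0.4 kcal/mol, which counts as about the same. For the third level: set against B3LYP-D3(BJ)/def2-SVP, M06-2X/def2-TZVP//B3LYP-D3(BJ)/def2-SVP raises the barrier, counted from the minimum at the reactant end of the path, by 3.2 kcal/mol, both in electronic energy in the gas phase.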